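Two bonds have to be made and one broken in `Fc1cccc(C[C:7]#[CH:5])c1.C1CO[BH:4]O1>>Fc1cccc(C/[CH:7]=[CH:5]/[B:4]2OCCO2)c1`: C5-B4 and C7-H4 form, and B4-H4 breaks. As drawn, from left to right, this step is a hydroboration of an alkyne by a free monomeric borane, boron and hydrogen adding to one side over four centres. Reading the drawing, H4 starts on boron and ends on C7, while B4 ends on C5, the terminal alkyne carbon, which keeps its own hydrogen. C7 is the inner alkyne carbon, joined to the methylene group that links it to the fluorinated benzene ring. In the product, C5 and C7 are joined by a double bond. The five-membered ring around boron, with its two oxygens, stands unchanged on both sides, and so does the fluorinated ring.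

The saddle point and the minima on both sides were optimised at B3LYP-D3(BJ)/def2-SVP. Every other level here is a single point on those geometries. How high is the barrier to making C5-B4 and C7-H4? By how much does that number differ from one level to another? And where does the product end up at each level? Unless something else is named, barriers are counted from the complex of the two partners and given in electronic energy, in the gas phase, at B3LYP-D3(BJ)/def2-SVP.

The shifts come ahead of the barriers, and the two levels whose names open like the reference's come at the start. With B3LYP-D3(BJ)/def2-SVP as the reference, B3LYP/6-31G(d)//B3LYP-D3(BJ)/def2-SVP moves the barrier, counted from the complex of the two partners, by no more than 0.4 kcal/mol, in electronic energy in the gas phase: the two values count as about the same. With B3LYP-D3(BJ)/def2-SVP as the reference, B3LYP/def2-SVP//B3LYP-D3(BJ)/def2-SVP gives a barrier, counted from the complex of the two partners, that is 1.6 kcal/mol lower, in electronic energy in the gas phase. Next stand the two levels that share one name with each other and differ in basis set. With B3LYP-D3(BJ)/def2-SVP as the reference, M06-2X/6-311+G(d,p)//B3LYP-D3(BJ)/def2-SVP gives a barrier, counted from the complex of the two partners, that is 1.6 kcal/mol higher, in electronic energy in the gas phase. With B3LYP-D3(BJ)/def2-SVP as the reference, M06-2X/def2-TZVP//B3LYP-D3(BJ)/def2-SVP moves the barrier, counted from the complex of the two partners, by no more than 1.0 kcal/mol, in electronic energy in the gas phase: the two values count as about the same. One level remains, with a name of its own. With B3LYP-D3(BJ)/def2-SVP as the reference, PBE0-D3(BJ)/def2-SVP//B3LYP-D3(BJ)/def2-SVP gives a barrier, counted from the complex of the two partners, that is 7.1 kcal/mol lower, in electronic energy in the gas phase.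

Now the barriers themselves, in that same order of levels, with the reference at the head. On the geometries optimised at B3LYP-D3(BJ)/def2-SVP, the saddle point's and those of the minima on both sides, the barrier in electronic energy above the complex of the two partners in the gas phase comes to 38.6 kcal/mol at B3LYP-D3(BJ)/def2-SVP, 39.0 kcal/mol at B3LYP/6-31G(d), 37.0 kcal/mol at B3LYP/def2-SVP, 40.2 kcal/mol at M06-2X/6-311+G(d,p), 39.6 kcal/mol at M06-2X/def2-TZVP and 31.5 kcal/mol at PBE0-D3(BJ)/def2-SVP.

What about the two ends of the path? The step from the complex to the product carries a -45.0 kcal/mol reaction energy between the minima at the two ends of the path, in electronic energy at B3LYP-D3(BJ)/def2-SVP in the gas phase. Single points on the same two minima give a -48.5 kcal/mol reaction energy between the minima at the two ends of the path, in electronic energy at B3LYP/6-31G(d)//B3LYP-D3(BJ)/def2-SVP in the gas phase and a -48.7 kcal/mol reaction energy between the minima at the two ends of the path, in electronic energy at B3LYP/def2-SVP//B3LYP-D3(BJ)/def2-SVP in the gas phase. The next pair gives a -41.4 kcal/mol reaction energy between the minima at the two ends of the path, in electronic energy at M06-2X/6-311+G(d,p)//B3LYP-D3(BJ)/def2-SVP in the gas phase and a -41.3 kcal/mol reaction energy between the minima at the two ends of the path, in electronic energy at M06-2X/def2-TZVP//B3LYP-D3(BJ)/def2-SVP in the gas phase. The remaining level gives a -50.2 kcal/mol reaction energy between the minima at the two ends of the path, in electronic energy at PBE0-D3(BJ)/def2-SVP//B3LYP-D3(BJ)/def2-SVP in the gas phase.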